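A: The problem as set: `NC(C[C:1](=O)[OH:2])C(N)[CH3:8]>>NC1C[C:1](=O)[CH2:8]C1N.[OH2:2]`. How high is the barrier of this step, and how long are the four changing bonds C8-C1, O2-H8, C8-H8 and C1-O2 at the transition state? The convention: unless something else is named, an energy here is an electronic energy at B3LYP-D3/TZVP in the gas phase, and a barrier is counted from the reactant as the data set optimised it on its own.
The energies are the RGD1 data set's own, at B3LYP-D3/TZVP; the set assigned the saddle point to this reaction with a trained classifier and reports no path followed from it at a DFT level; bond orders and charges are ours, at B3LYP-D3(BJ)/def2-SVP on the data set's geometries.

B: Read the structures for me.

A: The reactant `[CH3:8]C(N)C(N)C[C:1](=O)[OH:2]` is an open chain. At one terminus stands a carboxylic acid group, with carbon C1 and hydroxyl oxygen O2. At the other stands a methyl group, carbon C8, which bears H8. Between them lie a methylene carbon and two carbons that each carry an amino group. In the products, `NC1CC(=O)CC1N` is a five-membered ring ketone and `O` is water.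

B: Which bonds, then?

A: C8-C1 forms, and that closes the ring. O2-H8 forms, and that makes the water. C8-H8 breaks and C1-O2 breaks. The four reacting atoms make a ring of four at the transition state.

B: What would one expect for the barrier from the drawing alone?

A: The forecaster reasoned that the methyl carbon has no heteroatom and no pi system on it, so its bond to hydrogen should be strong and nonpolar. It reasoned that the hydroxyl group should leave poorly unless protonated, and that the only proton on offer would be the migrating hydrogen itself. The forecaster thought that a hydrogen transfer inside so small a ring would be geometrically awkward. It expected the amino groups and the five-membered ring closure to offset none of that cost. The forecaster concluded that the barrier should be very high.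

B: And the calculation?

A: It gives a barrier in electronic energy at B3LYP-D3/TZVP in the gas phase (above the reactant as the data set optimised it on its own) that comes to 79.8 kcal/mol. On the barrier: the blind forecast of 78.0 kcal/mol for the barrier in electronic energy at B3LYP-D3/TZVP in the gas phase (above the reactant as the data set optimised it on its own) came out 1.8 kcal/mol too low, which counts as a hit.

B: What about the other direction?

A: The calculation gives a 23.3 kcal/mol reaction energy in electronic energy at B3LYP-D3/TZVP in the gas phase (between the molecules of the two sides, each as the data set optimised it on its own). For the way back it gives a reverse barrier in electronic energy at B3LYP-D3/TZVP in the gas phase (above the separate products, each as the data set optimised it on its own) that comes to 56.5 kcal/mol.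

B: Now the geometry. What was expected for the two heavy-atom bonds?

A: The forecaster pictured all four atoms as partly bonded at once. It expected the new carbon-carbon bond to be only partly formed. It expected the carbon-oxygen bond to be substantially stretched but not broken.

B: What does the saddle point show?

A: It shows lengths of 2.21 Å for C8-C1 and 1.15 Å for O2-H8 and 1.53 Å for C8-H8 and 1.73 Å for C1-O2 at the transition state. On the ring-closing bond: the forecast of 2.10 Å for C8-C1 came out 0.11 Å too short, which counts as a hit. On the bond to the leaving oxygen: the forecast of 1.95 Å for C1-O2 came out 0.22 Å too long.

B: Lengths of different bond types are hard to set side by side. How far has each bond come?

A: A word on the measure: bond orders are Wiberg bond orders in the IAO basis and charges are IAO charges, at B3LYP-D3(BJ)/def2-SVP on the data set's geometries. On the two forming bonds: C8-C1 has made 31% of its change in bond order at the transition state, and O2-H8 has made 54% of its change in bond order. On the two breaking bonds: C8-H8 has made 67% of its change in bond order, and C1-O2 has made 52% of its change in bond order.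

B: So where does the carbon-carbon bond stand against the others?

A: At the transition state, C8-H8 is further along than C8-C1. C1-O2 is further along than C8-C1 at the transition state, and at the transition state, O2-H8 is further along than C8-C1.

B: And the four as a whole?

A: On average the four forming and breaking bonds stand at 51% of their change in bond order at the transition state, and the saddle point is central. The calculation also gives a synchronicity of 0.87 at the transition state.

B: Where does the charge sit in the four-membered ring?

A: The calculation puts -0.53 e on C8 at the transition state and 0.30 e on H8. On the acid side it puts -0.57 e on O2 and 0.48 e on C1.

B: Write it down.

A: The answer: a barrier of 79.8 kcal/mol in electronic energy at B3LYP-D3/TZVP in the gas phase (above the reactant as the data set optimised it on its own); C8-C1 at 2.21 Å and O2-H8 at 1.15 Å and C8-H8 at 1.53 Å and C1-O2 at 1.73 Å at the transition state.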